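`CC(=O)[N-:1][N+:8](C)=[CH2:5].CC(=O)N[CH:2]=[CH2:6]`

The question: when these two molecules join into one ring, which bonds change, how long are the two new bonds at the transition state, how high is the barrier, and where along the path does the transition state lie?

The forecaster reasoned from its first look at the structures that the acetyl group on N1 would pull charge from that nitrogen into the carbonyl, and that this would leave C5 as the electrophilic end of the molecule. Partner A is `[CH2:5]=[N+:8](C)[N-:1]C(C)=O`, which bears N1, C5 and N8, and partner B is `[CH2:6]=[CH:2]NC(C)=O`, which bears C2 and C6. As drawn, N1 carries the negative formal charge and the acetyl group, N8 carries the positive formal charge and a methyl group, and C5 is a methylene carbon doubly bonded to N8. In the other molecule C2 bears the acetamido group and is doubly bonded to the terminal carbon C6. The drawn product is a five-membered ring. In it C5-C6 and N1-C2 have formed, while C5-N8 and C6-C2 have each dropped to a single bond.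

The forecaster thought that the acetamido nitrogen would push charge onto C6, and that C6 would be the nucleophilic end of partner B. It reasoned that the attack of C6 on C5 should be the main event, and that N1 should close onto C2 only as the ring finished. The forecaster concluded that C5-C6 should be well on its way at the transition state, and that N1-C2 should stay noticeably longer. The forecaster reasoned that both partners should be reactive and well matched, and that loss of conjugation should still cost some energy. The forecaster concluded that the transition state would sit in between, central on the path, with one bond partly made and the other hardly started.

The transition state of the calculation has the exo shape. For the new carbon-carbon bond, the calculation places C5-C6 at 1.54 Å at the product end of the path and C5-C6 at 2.22 Å at the transition state. The forecast of 2.15 Å for C5-C6 came out 0.07 Å too short, which counts as a hit. For the new nitrogen-carbon bond, the optimised structures have N1-C2 at 1.48 Å at the product end of the path and N1-C2 at 2.55 Å at the transition state. The forecast of 2.50 Å for N1-C2 came out 0.05 Å too short, which counts as a hit.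

Bonding at the saddle point comes next, and the charges are IAO charges and the bond orders are of Wiberg's kind, in the IAO basis, at B3LYP-D3(BJ)/def2-SVP. The two new bonds stand at a bond order of 0.34 for C5-C6 at the transition state and a bond order of 0.15 for N1-C2. The two bonds drawn double in the partners stand at a bond order of 1.41 for C5-N8 and a bond order of 1.55 for C6-C2. Put as progress, C5-C6 has covered 33% of the way to its product bond order, and N1-C2 has covered 15% of the way to its product bond order. The two forming bonds have made 24% of their change in bond order on average. The blind forecast that the transition state would be central does not hold: the saddle point is early.

Between the partners, charge has moved by this point: partner B has given up 0.10 e of charge at the transition state, and partner A has taken up 0.10 e of charge at the transition state.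

The energies of the step remain, and energies are given in electronic energy at ωB97M-V/def2-TZVP//B3LYP-D3(BJ)/def2-SVP in the gas phase, unless something else is named, and a barrier is counted from the complex of the two partners. On the orbital side, the gap from the HOMO of partner B to the LUMO of partner A at B3LYP-D3(BJ)/def2-SVP, 4.6 eV, is smaller than the gap from the HOMO of partner A to the LUMO of partner B at B3LYP-D3(BJ)/def2-SVP, 5.9 eV. Over the whole step, the computed path shows a reaction energy of -48.5 kcal/mol in electronic energy between the minima at the two ends of the path at ωB97M-V/def2-TZVP//B3LYP-D3(BJ)/def2-SVP in the gas phase. The cost of reshaping each partner and the attraction between them come next: the 24.5 kcal/mol of electronic energy to distort partner A, the 7.6 kcal/mol of electronic energy to distort partner B and the electronic interaction energy of -30.8 kcal/mol between them add up to the barrier of 1.3 kcal/mol in electronic energy above the separated molecules at B3LYP-D3(BJ)/def2-SVP in the gas phase. The climb from the complex is the final quantity, and the calculation gives an 8.1 kcal/mol barrier in electronic energy above the complex of the two partners at ωB97M-V/def2-TZVP//B3LYP-D3(BJ)/def2-SVP in the gas phase. The blind forecast of 14.0 kcal/mol for the barrier in electronic energy above the complex of the two partners at ωB97M-V/def2-TZVP//B3LYP-D3(BJ)/def2-SVP in the gas phase came out 5.9 kcal/mol too high.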